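`C[N:5]([CH:4]=[O:3])[Si:6](C)(C)C>>C/[N:5]=[CH:4]/[O:3][Si:6](C)(C)C`

`C[N:5]([C:4](CC#N)=[O:3])[Si:6](C)(C)C>>C/[N:5]=[C:4](\CC#N)[O:3][Si:6](C)(C)C`

One class holds both reactions shown: taken from left to right as drawn, either one is a 1,3-shift of a silyl group from nitrogen to oxygen.

The hydrogen member and the cyanomethyl member share one reacting core of four labelled atoms, N5, C4, O3 and Si6, and the same bonds change in each. The left-hand side of each member is an amide whose nitrogen N5 carries a methyl group and a trimethylsilyl group, with Si6 as the silicon of that group. The right-hand side of each member is a silyl imidate, in which the trimethylsilyl group stands on O3. The right-hand side has a Si6-O3 bond that the left-hand side lacks, and the Si6-N5 bond of the left-hand side is gone. N5-C4 is single on the left-hand side and double on the right-hand side; C4-O3 is double on the left-hand side and single on the right-hand side. The one group changed from member to member is the substituent on C4: a hydrogen atom in the hydrogen member, a cyanomethyl group in the cyanomethyl member. On both sides of each reaction it sits directly on C4, an atom whose bonds to N5 and O3 change. The cyano end of the cyanomethyl group lies further off, separated from C4 by the methylene carbon.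

Lower means further towards the negative; at 1.0 kcal/mol or less apart, two reaction energies are too close to call; one definition serves both members: right-hand side less left-hand side, taken between the reactant and the product, each at its lowest located minimum; only the level changes; the reaction energies stay electronic and in the gas phase; the same structures, those optimised at B3LYP-D3(BJ)/def2-SVP, are used at both levels.

The hydrogen member's reaction energy at M06-2X/def2-TZVP amounts to 0.9 kcal/mol, the cyanomethyl member's to 2.0 kcal/mol; the hydrogen member's reaction energy is the lower of the two, by 1.1 kcal/mol.

The hydrogen member has a reaction energy of 1.6 kcal/mol at ωB97M-V/def2-TZVP, the cyanomethyl member one of 2.7 kcal/mol; the difference comes to 1.1 kcal/mol, and the lower value belongs to the hydrogen member.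

The cyanomethyl member's reaction energy less the hydrogen member's equals the energy of an exchange on paper, in which the cyanomethyl member's reaction runs forwards and the hydrogen member's backwards.

Between M06-2X/def2-TZVP and ωB97M-V/def2-TZVP the shifts in reaction energy are +0.7 kcal/mol for the hydrogen member, +0.7 kcal/mol for the cyanomethyl member: the difference stays at +1.1 kcal/mol, the same to the tenth.

Within the class (244 counted pairs from 171 reactions), the median sizes are 0.9 kcal/mol for the shift of a reaction energy and 0.1 kcal/mol for the change of a difference; in eight pairs out of ten the change stays at 0.4 kcal/mol or less; a lower member is named at M06-2X/def2-TZVP in 109 pairs; at ωB97M-V/def2-TZVP that member stays lower in 93, gives way in none, and the call is too close in 16; the pairs counted for the class include this pair.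

For one more pair from the class, the difference at M06-2X/def2-TZVP serves as the estimate at ωB97M-V/def2-TZVP, to within 0.4 kcal/mol eight times out of ten; in 93 of the 109 ranked pairs the lower member stays the same; a difference changes by 0.1 kcal/mol in the median, a reaction energy on its own shifts by 0.9 kcal/mol: at least twice as much; the accuracy of either level is not what these counts test.

The rule holds exactly here: the difference is the same to the tenth at both settings; at M06-2X/def2-TZVP as at ωB97M-V/def2-TZVP, the lower reaction energy belongs to the hydrogen member.

How often such an estimate holds was counted on some computed cases of the class; for further cases it may hold less often.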